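`CC(=O)[CH:7]=[N+:4]=[N-:1].C[C:3]#[C:9]c1ccoc1`

An acetyl group sits directly on the diazo carbon C7 of `CC(=O)[CH:7]=[N+:4]=[N-:1]`, and C7 also carries one hydrogen. Opposite it stands the alkyne `C[C:3]#[C:9]c1ccoc1`, with a methyl group on C3 and a furan ring on C9. Each alkyne carbon therefore bears a different group, and the diazo unit offers a carbon end and a nitrogen end. The whole change on one line is `CC(=O)[CH:7]=[N+:4]=[N-:1].C[C:3]#[C:9]c1ccoc1>>CC(=O)[C@@H:7]1[N:4]=[N:1][C:9](c2ccoc2)=[C:3]1C`.

Reading that drawing, two bonds form, C7-C3 and N1-C9, and the product contains a five-membered ring made of C7, N4, N1, C9 and C3. C7-N4 drops to a single bond, and C3-C9 drops from a triple to a double bond. The acetyl group stays on C7, the methyl group on C3 and the furan ring on C9.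

The step drawn here, read from left to right, is a 1,3-dipolar cycloaddition of a diazo compound to an alkyne.

The saddle point and the minima on both sides were optimised at B3LYP-D3(BJ)/def2-SVP. At the saddle point the reacting atoms form a ring of five atoms, and the arrangement is s-trans: the oxygen of the carbonyl group on C7 lies on the side of its bond to C7 away from the double bond C7-N4. Every other level is a single point on those structures.

Anyone planning a reaction around a quoted barrier has two questions here. How high is the barrier at the level that produced the geometry? And what do the other levels give for this same saddle point?

For the bookkeeping, unless something else is named, an energy here is an electronic energy at B3LYP-D3(BJ)/def2-SVP in the gas phase and a barrier is counted from the separated molecules. The calculation arrives at a barrier of 16.3 kcal/mol in electronic energy above the separated molecules at B3LYP-D3(BJ)/def2-SVP in the gas phase. Over the whole step there is a reaction energy that comes to -46.7 kcal/mol in electronic energy between the separate, relaxed molecules of the two sides at B3LYP-D3(BJ)/def2-SVP in the gas phase.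

The first single point changes both the functional and the basis set. It carries a barrier of 20.2 kcal/mol in electronic energy above the separated molecules at M06-2X/6-311+G(d,p)//B3LYP-D3(BJ)/def2-SVP in the gas phase. For the whole step it carries a reaction energy that comes to -46.7 kcal/mol in electronic energy between the separate, relaxed molecules of the two sides at M06-2X/6-311+G(d,p)//B3LYP-D3(BJ)/def2-SVP in the gas phase. In electronic energy in the gas phase, the change from B3LYP-D3(BJ)/def2-SVP to M06-2X/6-311+G(d,p)//B3LYP-D3(BJ)/def2-SVP raises the barrier, counted from the separated molecules, by 3.9 kcal/mol.

The next level stays with that functional and takes another basis set. Here we have a barrier of 22.8 kcal/mol in electronic energy above the separated molecules at M06-2X/def2-TZVP//B3LYP-D3(BJ)/def2-SVP in the gas phase. The step then comes with a reaction energy that comes to -43.4 kcal/mol in electronic energy between the separate, relaxed molecules of the two sides at M06-2X/def2-TZVP//B3LYP-D3(BJ)/def2-SVP in the gas phase. In electronic energy in the gas phase, the change from B3LYP-D3(BJ)/def2-SVP to M06-2X/def2-TZVP//B3LYP-D3(BJ)/def2-SVP raises the barrier, counted from the separated molecules, by 6.5 kcal/mol.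

The last level keeps that basis set and takes another functional. Here we have a barrier of 23.4 kcal/mol in electronic energy above the separated molecules at ωB97X-D/def2-TZVP//B3LYP-D3(BJ)/def2-SVP in the gas phase. The step then comes with a reaction energy that comes to -47.0 kcal/mol in electronic energy between the separate, relaxed molecules of the two sides at ωB97X-D/def2-TZVP//B3LYP-D3(BJ)/def2-SVP in the gas phase. In electronic energy in the gas phase, the change from B3LYP-D3(BJ)/def2-SVP to ωB97X-D/def2-TZVP//B3LYP-D3(BJ)/def2-SVP raises the barrier, counted from the separated molecules, by 7.1 kcal/mol.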